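Question: how high is the barrier of the step below, and what does each level of theory give for one and the same saddle point?

The step as drawn is `C[C:2](=O)[O:3]/[C:8](C)=[CH:1]\[C:7](c1ccccn1)=[O:5]>>C[C:2](=O)[O:5]/[C:7](c1ccccn1)=[CH:1]\[C:8](C)=[O:3]`. On the left, C2 is the carbonyl carbon of an acetyl group, and it is bonded to O3. O3 sits on C8, which also carries a methyl group and is doubly bonded to C1, the one chain carbon that bears a hydrogen. C1 is joined to C7, and C7 carries a pyridine ring and the carbonyl oxygen O5. On the right, the acetyl group stands on O5, and C8 with its methyl group has become a ketone carbon. So O5-C2 forms and O3-C2 breaks. Along the chain, C7-C1 rises to a double bond, O5-C7 drops to a single bond, C8-O3 rises to a double bond and C1-C8 drops to a single bond.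

As drawn, from left to right, this step is a 1,5-shift of an acyl group between the two oxygens of an enol ester of a 1,3-dicarbonyl compound.

The saddle point and the minima on both sides were optimised at B3LYP-D3(BJ)/def2-SVP, and every other level is a single point on those geometries. How high is the barrier at the level of the geometry? What does each single point give? And how far does each one lie from the first number?

Energies are given in electronic energy at B3LYP-D3(BJ)/def2-SVP in the gas phase, unless something else is named, and a barrier is counted from the reactant at its lowest located minimum. The calculation gives the step a barrier of 13.0 kcal/mol in electronic energy above the reactant at its lowest located minimum at B3LYP-D3(BJ)/def2-SVP in the gas phase. The first single point leaves out the dispersion term and comes to a barrier of 13.1 kcal/mol in electronic energy above the reactant at its lowest located minimum at B3LYP/def2-SVP//B3LYP-D3(BJ)/def2-SVP in the gas phase. A change of basis set brings a barrier of 12.7 kcal/mol in electronic energy above the reactant at its lowest located minimum at B3LYP/6-31G(d)//B3LYP-D3(BJ)/def2-SVP in the gas phase. With the dispersion term back in place and another basis set, the figure is a barrier of 12.8 kcal/mol in electronic energy above the reactant at its lowest located minimum at B3LYP-D3(BJ)/def2-TZVP//B3LYP-D3(BJ)/def2-SVP in the gas phase. Two other functionals complete the series. The first of them yields a barrier of 16.9 kcal/mol in electronic energy above the reactant at its lowest located minimum at M06-2X/6-31G(d)//B3LYP-D3(BJ)/def2-SVP in the gas phase. The second yields a barrier of 14.9 kcal/mol in electronic energy above the reactant at its lowest located minimum at ωB97M-V/def2-TZVP//B3LYP-D3(BJ)/def2-SVP in the gas phase.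

Each level also sets the two sides of the step against each other. The level of the geometry comes to a 0.7 kcal/mol reaction energy in electronic energy between the separate, relaxed molecules of the two sides at B3LYP-D3(BJ)/def2-SVP in the gas phase. In the same order, the single points begin with a 1.1 kcal/mol reaction energy in electronic energy between the separate, relaxed molecules of the two sides at B3LYP/def2-SVP//B3LYP-D3(BJ)/def2-SVP in the gas phase. Next stands a 1.1 kcal/mol reaction energy in electronic energy between the separate, relaxed molecules of the two sides at B3LYP/6-31G(d)//B3LYP-D3(BJ)/def2-SVP in the gas phase. Then comes a 0.4 kcal/mol reaction energy in electronic energy between the separate, relaxed molecules of the two sides at B3LYP-D3(BJ)/def2-TZVP//B3LYP-D3(BJ)/def2-SVP in the gas phase. The series goes on with a 0.9 kcal/mol reaction energy in electronic energy between the separate, relaxed molecules of the two sides at M06-2X/6-31G(d)//B3LYP-D3(BJ)/def2-SVP in the gas phase. It closes with a 0.8 kcal/mol reaction energy in electronic energy between the separate, relaxed molecules of the two sides at ωB97M-V/def2-TZVP//B3LYP-D3(BJ)/def2-SVP in the gas phase.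

Now the shifts of the barrier, in the same order, beginning with the dispersion term: at B3LYP-D3(BJ)/def2-SVP, in electronic energy, the D3(BJ) dispersion term moves the barrier, counted from the reactant at its lowest located minimum, by 0.1 kcal/mol, which counts as about the same. For the change of basis set, set against B3LYP-D3(BJ)/def2-SVP, B3LYP/6-31G(d)//B3LYP-D3(BJ)/def2-SVP moves the barrier, counted from the reactant at its lowest located minimum, by 0.3 kcal/mol, which counts as about the same, both in electronic energy in the gas phase (this shift includes the effect of dropping the dispersion correction). With the dispersion term and the other basis set, set against B3LYP-D3(BJ)/def2-SVP, B3LYP-D3(BJ)/def2-TZVP//B3LYP-D3(BJ)/def2-SVP moves the barrier, counted from the reactant at its lowest located minimum, by 0.2 kcal/mol, which counts as about the same, both in electronic energy in the gas phase. For the first of the two other functionals, set against B3LYP-D3(BJ)/def2-SVP, M06-2X/6-31G(d)//B3LYP-D3(BJ)/def2-SVP raises the barrier, counted from the reactant at its lowest located minimum, by 3.9 kcal/mol, both in electronic energy in the gas phase. For the second, set against B3LYP-D3(BJ)/def2-SVP, ωB97M-V/def2-TZVP//B3LYP-D3(BJ)/def2-SVP raises the barrier, counted from the reactant at its lowest located minimum, by 1.9 kcal/mol, both in electronic energy in the gas phase.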